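`COC(OC)[C:1]1=[C:7](C)[C:9](=O)[C:2](=[O:4])[O:6]1`

I look at the ring first. It has five members: C1, C7, C9, C2 and O6. C1 carries the dimethoxymethyl group. C7 carries a methyl group. C9 and C2 each carry a carbonyl oxygen, and the one on C2 is O4. O6 joins C1 to C2.

I write the step down: `COC(OC)[C:1]1=[C:7](C)[C:9](=O)[C:2](=[O:4])[O:6]1>>COC(OC)[C:1]([C:7](C)=[C:9]=O)=[O:6].[C-:2]#[O+:4]`.

The step drawn here, read from left to right, is a loss of carbon monoxide from a furan-2,3-dione to an alpha-oxoketene.

Now I read the bonds. O6-C2 breaks and C2-C9 breaks, so C2 leaves with O4. In the product, C1 is a ketone carbon bound to O6, and C9 is the central carbon of the ketene.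

What should this cost? The forecaster thought that moderate heating would be enough to expel carbon monoxide. It inferred its barrier from that. The forecaster reasoned that the open acyl ketene would be comparatively well stabilised. It reasoned that carbon monoxide would be a very stable small molecule. Yet the forecaster argued that two bonds would have to break and that the ketene unit would be costly. It concluded that the step should be uphill in electronic energy.

I want a number now. Barriers are counted from the reactant at its lowest located minimum; unless something else is named they are given in electronic energy, in the gas phase, at ωB97M-V/def2-TZVP//B3LYP-D3(BJ)/def2-SVP. The calculation gives a 30.1 kcal/mol barrier in electronic energy above the reactant at its lowest located minimum at ωB97M-V/def2-TZVP//B3LYP-D3(BJ)/def2-SVP in the gas phase. The blind forecast of 32.0 kcal/mol for the barrier in electronic energy above the reactant at its lowest located minimum at ωB97M-V/def2-TZVP//B3LYP-D3(BJ)/def2-SVP in the gas phase lies 1.9 kcal/mol over the calculated value and counts as a hit.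

I commit to that saddle point and change the kind of energy. Zero-point energy is the energy of vibration that a molecule keeps even at absolute zero. With it I get a 27.6 kcal/mol barrier in electronic energy with zero-point energy above the reactant at its lowest located minimum at ωB97M-V/def2-TZVP//B3LYP-D3(BJ)/def2-SVP in the gas phase. Enthalpy comes next, and I write down a 28.2 kcal/mol barrier in enthalpy above the reactant at its lowest located minimum at ωB97M-V/def2-TZVP//B3LYP-D3(BJ)/def2-SVP in the gas phase. For free energy I take a 27.2 kcal/mol barrier in free energy (harmonic, 1 atm) above the reactant at its lowest located minimum at ωB97M-V/def2-TZVP//B3LYP-D3(BJ)/def2-SVP in the gas phase. The treatment of low modes brings me to a 27.1 kcal/mol barrier in free energy (low modes after Grimme, 1 atm) above the reactant at its lowest located minimum at ωB97M-V/def2-TZVP//B3LYP-D3(BJ)/def2-SVP in the gas phase. Then I switch the standard state and note a 27.2 kcal/mol barrier in free energy (harmonic, 1 M) above the reactant at its lowest located minimum at ωB97M-V/def2-TZVP//B3LYP-D3(BJ)/def2-SVP in the gas phase. With both choices made, I have a 27.1 kcal/mol barrier in free energy (low modes after Grimme, 1 M) above the reactant at its lowest located minimum at ωB97M-V/def2-TZVP//B3LYP-D3(BJ)/def2-SVP in the gas phase.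

Now I keep the geometries and change the method. On the geometries optimised at B3LYP-D3(BJ)/def2-SVP, the saddle point's and those of the minima on both sides, the barrier in electronic energy above the reactant at its lowest located minimum in the gas phase comes to 29.6 kcal/mol at B3LYP-D3(BJ)/def2-SVP, 36.6 kcal/mol at PBE0-D3(BJ)/def2-SVP, 34.1 kcal/mol at PBE0-D3(BJ)/def2-TZVP, 35.5 kcal/mol at ωB97X-D/def2-SVP and 30.1 kcal/mol at ωB97M-V/def2-TZVP. I take the shifts one at a time. Going from B3LYP-D3(BJ)/def2-SVP to PBE0-D3(BJ)/def2-SVP//B3LYP-D3(BJ)/def2-SVP, in electronic energy in the gas phase, raises the barrier, counted from the reactant at its lowest located minimum, by 6.9 kcal/mol. Next, going from B3LYP-D3(BJ)/def2-SVP to PBE0-D3(BJ)/def2-TZVP//B3LYP-D3(BJ)/def2-SVP, in electronic energy in the gas phase, raises the barrier, counted from the reactant at its lowest located minimum, by 4.5 kcal/mol. And going from B3LYP-D3(BJ)/def2-SVP to ωB97X-D/def2-SVP//B3LYP-D3(BJ)/def2-SVP, in electronic energy in the gas phase, raises the barrier, counted from the reactant at its lowest located minimum, by 5.9 kcal/mol.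

Where does the step lead? The path has a reaction energy of 12.9 kcal/mol in electronic energy between the minima at the two ends of the path at ωB97M-V/def2-TZVP//B3LYP-D3(BJ)/def2-SVP in the gas phase. The optimisation method gives a reaction energy of 18.4 kcal/mol in electronic energy between the minima at the two ends of the path at B3LYP-D3(BJ)/def2-SVP in the gas phase. The products show a reaction energy of 11.8 kcal/mol in electronic energy between the separate, relaxed molecules of the two sides at ωB97M-V/def2-TZVP//B3LYP-D3(BJ)/def2-SVP in the gas phase. For the reaction energy, the blind forecast of 6.0 kcal/mol for the reaction energy in electronic energy between the separate, relaxed molecules of the two sides at ωB97M-V/def2-TZVP//B3LYP-D3(BJ)/def2-SVP in the gas phase lies 5.8 kcal/mol under the calculated value.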